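Let us take our time at the board and go atom by atom. On the left we draw `C/[C:3](=[NH+:9]/[CH2-:10])[CH2:6]C>>C/[C:3]([NH:9][CH3:10])=[CH:6]/C`. In this first reaction we name five atoms. C3 is the central carbon of the starting molecule: it bears a methyl group, it is double-bonded to the nitrogen N9, and it is single-bonded to C6. N9 carries one hydrogen and a formal positive charge, and its other neighbour is C10, a terminal methylene carbon with a formal negative charge. C6 is a methylene carbon too, a neutral one, with a methyl group for its other carbon neighbour; C6 and its methyl group make up an ethyl group on C3. H6 is one of the two hydrogens on C6, named here to let us keep an eye on it.

On the right we draw `C[C:5](=O)/[N+:4]([O-:12])=[N:13]\O>>C[C:5](=O)[O:12]/[N:4]=[N:13]/O`. In the second reaction four atoms carry labels. C5 is a carbonyl carbon: with its methyl group and its doubly bonded oxygen it is an acetyl group, and its remaining bond goes to the nitrogen N4. N4 has a formal positive charge and three neighbours, namely C5, the oxygen O12 and the nitrogen N13. O12 is bonded to N4 alone and has the formal negative charge. N13 is double-bonded to N4 and bears a hydroxyl group.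

Now we ask what changes on the left. C6-H6 breaks and C10-H6 forms: the hydrogen leaves the methylene of the ethyl group and arrives on the charged terminal carbon. C3-C6 rises to a double bond. The carbon-nitrogen double bond that started at C3 is drawn single in the product. At the end C10 is a methyl group on nitrogen, N9 is a neutral amine nitrogen that still has its hydrogen, and C6 is an alkene carbon with one hydrogen and one methyl group. Both formal charges are gone. What we have at the end and did not have at the start is a carbon-carbon double bond with an amino group on one of its carbons, and a methyl group on the nitrogen.

Then the right-hand side. C5-N4 breaks and C5-O12 forms: the acetyl group steps from the nitrogen to the oxygen next door. Three of the four named atoms, C5, N4 and O12, form a ring at the saddle point, and N13 is outside that ring. At the end O12 sits between C5 and N4 with two single bonds, and N4 has two neighbours where it had three. The nitrogen-nitrogen double bond is drawn in both structures. The hydroxyl group on N13 and the methyl group on C5 come through untouched. Here too both formal charges are gone, and the new thing in the product is an acetoxy group on nitrogen.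

Where are the two alike? Each starting molecule is drawn with a positive nitrogen and a negative atom right beside it, carbon on the left and oxygen on the right. In each, something bonded elsewhere in the molecule moves onto the negative atom, one bond breaks, one bond forms, and the product is drawn free of formal charges.

And where do they part? What moves is a hydrogen atom on the left and an acetyl group, held through its carbonyl carbon, on the right. H6 goes from carbon to carbon, and C3 and N9 lie between its old home and its new one in the chain. C5 goes from nitrogen to oxygen, and these two are direct neighbours. The left molecule is built of five carbons and one nitrogen and has eleven bonds to hydrogen. The right one has two carbons, two nitrogens and three oxygens, and it has four bonds to hydrogen, three in the methyl group and one in the hydroxyl group. On the left a double bond changes place in the drawing; on the right every double bond is drawn where it was.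

Reading the two lists of bonds side by side, in the first reaction a hydrogen is among the atoms whose bonds form or break, in the second reaction none is; both start from one molecule and end as one.

Each barrier is counted from the minimum at the reactant end of the path; all stand at ωB97M-V/def2-TZVP on geometries from B3LYP-D3(BJ)/def2-SVP in the gas phase. A frequency calculation at B3LYP-D3(BJ)/def2-SVP gives the zero-point and thermal terms; the temperature is 298.15 K. The barrier of the first reaction, kind by kind, in kcal/mol: 20.8 (electronic energy), 18.3 (with zero-point energy), 17.8 (enthalpy), 19.1 (free energy, harmonic, 1 atm), 18.9 (free energy, low modes after Grimme, 1 M). The second reaction's barrier in kcal/mol: electronic energy 20.3; with zero-point energy 19.4; enthalpy 19.2; free energy (harmonic, 1 atm) 19.7; free energy (low modes after Grimme, 1 M) 19.6. A move of the standard state from 1 atm to 1 M changes neither free-energy barrier: one species goes in and one saddle point comes out in each reaction. What is left of the last step once the standard state is set aside, about -0.1 in the first reaction and about -0.2 kcal/mol in the second, is the low modes' treatment after Grimme.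

With a hydrogen on the move on the left and an acetyl group on the right, zero-point energy shifts the first reaction's barrier by -2.5 and the second reaction's by -0.9 kcal/mol; 1.6 kcal/mol lies between the two steps, and the lower one is the first reaction's. Off the drawings we counted eleven bonds to hydrogen on the left and four on the right, and the first reaction has eleven modes above 2,500 cm-1 in the reactant and ten at the saddle point; the second has four and four; in both the first count equals the number of bonds to hydrogen atoms; the first reaction has one such mode fewer at its saddle point and one bond to hydrogen that breaks, C6-H6; the second reaction has none fewer and none that breaks. For the hydrogen shift and the acetyl shift in turn, the first reaction's zero-point step has -4.6 from the modes above 2,500 cm-1 and +2.1 kcal/mol from all other modes together, the second's +0.1 and -1.0 kcal/mol: the part of the modes above 2,500 cm-1 is the lower in the first reaction, by 4.7 kcal/mol. Our pair sets a migrating hydrogen against a migrating acetyl group, and as in 79 of 100 pairs of this kind, the reaction with a hydrogen among the atoms whose bonds form or break has the lower zero-point step. In the first reaction the bond to hydrogen that is being broken has lost its stiff stretch at the saddle point: that motion has become the way over the barrier; half a quantum of a stretch near 3,000 cm-1, some 4 kcal/mol, is no longer there to be paid. H6 goes from the carbon C6 to the carbon C10, and the first reaction's zero-point step, -2.5 kcal/mol, lies above the last tenth of the 830 reactions from one molecule, where a hydrogen goes from carbon to carbon: median -3.7, first and last tenth -5.2 and -2.7 kcal/mol. In the acetyl shift, where C5, N4 and O12 close their ring of three, among the 665 reactions from one molecule with no hydrogen among the atoms whose bonds form or break, whose changing bonds close a ring of three, the zero-point step has a median of -1.8 and its first and last tenth at -2.6 and -1.0 kcal/mol: the second reaction's, -0.9 kcal/mol, lies above the last. Back at the two drawings, hydrogen shift on the left and acetyl shift on the right, in electronic energy and in free energy (low modes after Grimme, 1 M) alike the two barriers lie within 1.0 kcal/mol of each other.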